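`C1[C@@H]2[C@H]3N2[C@@H]1[C@H:4]3[OH:7]`

H7-H4 has to form, and C4-H4 and O7-H7 have to break, in `C1[C@@H]2[C@H]3N2[C@@H]1[C@H:4]3[OH:7]>>[H][H].C1[C@@H]2[C@H]3N2[C@@H]1[C:4]3=[O:7]`. A hydrogen-hydrogen bond forms, a carbon-hydrogen bond breaks, a hydrogen-oxygen bond breaks and a carbon-oxygen single bond becomes a double bond: this step and the other members of its class, steps that start from one molecule, taken from two public data sets and computed anew, share this pattern of bonds. The class takes in which changing bonds share an atom and leaves out all else in a structure; in size the members go up to 9 non-hydrogen atoms.

The starting molecule is a small tricyclic amino alcohol with seven non-hydrogen atoms: six in the ring framework, and O7 outside it. No atom carries a formal charge as drawn. C4 is a ring carbon bearing H4 and the hydroxyl group O7-H7, a secondary alcohol carbon. It has two ring neighbours, both methine carbons. One of them belongs to a three-membered ring with the nitrogen and a second methine carbon. The other is bonded to the nitrogen and to the one methylene carbon of the framework, and that methylene carbon is bonded in turn to the second methine carbon. C4, its two neighbours and the nitrogen make up a four-membered ring. The nitrogen has three ring bonds and bears no hydrogen. H4 leaves C4 and H7 leaves O7, and the two hydrogens depart as one molecule, joined by the new bond H7-H4. At the saddle point the reacting atoms C4, O7, H7 and H4 form a ring of four atoms. In the product O7-C4 rises to a double bond: C4 is now a ring ketone carbon with O7 as its carbonyl oxygen, and neither atom bears a hydrogen.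

Barriers from the minimum at the reactant end of the path, in electronic energy, in the gas phase, on geometries optimised at B3LYP-D3(BJ)/def2-SVP. This step's barrier is 87.3 kcal/mol at B3LYP-D3(BJ)/def2-SVP and 89.3 kcal/mol at ωB97M-V/def2-TZVP: it moves by +2.0 kcal/mol. Its class, 106 steps computed alike, has a median of +2.6 kcal/mol for that change, with eight of ten from +1.9 kcal/mol to +5.4 kcal/mol: this step lies inside that span. Here the allowance outweighs the class's median move, +2.6 kcal/mol; for a next step computed alike expect the barrier at ωB97M-V/def2-TZVP within 2.8 kcal/mol of its barrier at B3LYP-D3(BJ)/def2-SVP plus the class's median: the sum lay that near in eight of ten or more of the steps counted. Two distances for this step: 2.0 kcal/mol between its barriers at B3LYP-D3(BJ)/def2-SVP and at ωB97M-V/def2-TZVP as they stand, 0.6 kcal/mol once the median is added (89.9 kcal/mol): the latter is within the allowance. The 106 steps counted include this step.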